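A forecaster working blind sees the two structures, the bonds that change, the level, the medium and the question put to it. It sees no length, no charge and no energy from any calculation. The drawing is `C[SiH:9](C)[O:8]/[CH:4]=[CH:6]\[CH:2]=[N:7]\C1CCC1>>C[SiH:9](C)[N:7](C1CCC1)/[CH:2]=[CH:6]\[CH:4]=[O:8]`. The step drawn here, read from left to right, is a 1,5-shift of a silyl group from oxygen to nitrogen.

Read the drawing from one end to the other. O8 is joined to C4, C4 to C6, C6 to C2 and C2 to N7, so oxygen and nitrogen stand at the two ends of a three-carbon chain. Silicon sits on O8 and carries two methyl groups and one hydrogen, and N7 carries the cyclobutyl group. In the step N7-Si9 forms and O8-Si9 breaks. Along the chain, C2-C6 rises to a double bond and C4-O8 rises to a double bond, whereas N7-C2 drops to a single bond and C6-C4 drops to a single bond.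

From these structures the forecaster pictured a cyclic transition state with a five-coordinate silicon bridging O8 and N7. The forecaster reasoned that the cis C6-C4 double bond would already hold the chain in an arc that could close onto silicon. The forecaster argued that a silicon-oxygen bond is stronger than a silicon-nitrogen bond, so the step should run uphill. A product lying above the reactant should give a transition state that looks like the product, and the forecaster concluded that the position would be late. It expected the nitrogen-silicon bond to be fairly well formed and the oxygen-silicon bond to be noticeably stretched. It judged the height of the barrier from that bridged silicon and that uphill drive.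

Now to the calculation, beginning with the geometry. The optimised saddle point has a single imaginary frequency of 108i cm-1. On the oxygen side, the path starts with O8-Si9 measuring 1.71 Å at the reactant end of the path. The saddle point has O8-Si9 measuring 1.87 Å at the transition state. The forecast of 1.92 Å for O8-Si9 came out 0.05 Å too long, which counts as a hit. On the nitrogen side, the saddle point has N7-Si9 measuring 2.07 Å. The forecast of 2.10 Å for N7-Si9 came out 0.03 Å too long, which counts as a hit. Further on lies N7-Si9 measuring 1.85 Å at the product end of the path.

With the geometry in hand, the height of the climb comes next. What follows is electronic energy at ωB97M-V/def2-TZVP on geometries from B3LYP-D3(BJ)/def2-SVP in the gas phase wherever nothing else is named, with each barrier counted from the minimum at the reactant end of the path. Keeping the structures of the saddle point and of the minima on both sides as B3LYP-D3(BJ)/def2-SVP gave them, the barrier in electronic energy above the minimum at the reactant end of the path in the gas phase is 4.4 kcal/mol at B3LYP-D3(BJ)/def2-SVP, 4.5 kcal/mol at M06-2X/6-311+G(d,p), 2.7 kcal/mol at PBE0-D3(BJ)/def2-TZVP, 4.9 kcal/mol at ωB97X-D/def2-TZVP and 3.7 kcal/mol at ωB97M-V/def2-TZVP. The blind forecast of 27.0 kcal/mol for the barrier in electronic energy above the minimum at the reactant end of the path at ωB97M-V/def2-TZVP//B3LYP-D3(BJ)/def2-SVP in the gas phase came out 23.3 kcal/mol too high. Over the full step the calculation arrives at a reaction energy of -0.7 kcal/mol in electronic energy between the minima at the two ends of the path at ωB97M-V/def2-TZVP//B3LYP-D3(BJ)/def2-SVP in the gas phase.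

How much does a model solvent move the climb? Going from the gas phase to the SMD (solvation model based on density) continuum model of acetonitrile at B3LYP-D3(BJ)/def2-SVP, in electronic energy, lowers the barrier, counted from the reactant at its lowest located minimum, by 1.6 kcal/mol. Going from the gas phase to the SMD (solvation model based on density) continuum model of toluene at B3LYP-D3(BJ)/def2-SVP, in electronic energy, moves the barrier, counted from the reactant at its lowest located minimum, by 0.8 kcal/mol, which counts as about the same.

Back to the saddle point, and to how far each bond has come. The charges are IAO charges and the bond orders are of Wiberg's kind, in the IAO basis, at B3LYP-D3(BJ)/def2-SVP. The two silicon bonds show N7-Si9 with a bond order of 0.48 at the transition state and O8-Si9 with a bond order of 0.49. Two of the bonds along the chain show C2-C6 with a bond order of 1.26 and C4-O8 with a bond order of 1.33. The other two show N7-C2 with a bond order of 1.61 and C6-C4 with a bond order of 1.50.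

The moving group and its two neighbours can be followed by their charges as well. The start of the path has 1.15 e on Si9 at the reactant end of the path, -0.53 e on O8 and -0.29 e on N7. The saddle point has 1.08 e on Si9 at the transition state, -0.49 e on O8 and -0.27 e on N7.

Then there is the motion across the saddle point itself. N7-Si9 makes up 65% of the stretching of the two forming and breaking bonds in the imaginary mode, and O8-Si9 makes up 35% of the stretching of the two forming and breaking bonds in the imaginary mode. In terms of bond change, N7-Si9 stands at 61% of its change in bond order at the transition state, and O8-Si9 stands at 38% of its change in bond order. On average the two forming and breaking bonds stand at 49% of their change in bond order.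

Where on the path, then, does the saddle point stand? The blind forecast that the transition state would be late does not hold: the saddle point is central.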